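What could the forecaster see, and what stayed out of its sight? The forecaster saw no number of the calculation: no energy, no length, no charge. It saw the drawn reaction, `C[S:1]C.C1CC1[CH2:2][F:4]>>C[S+:1](C)[CH2:2]C1CC1.[F-:4]`, with the bonds that change marked, along with the level, the medium and the question. In the drawing, S1 carries two methyl groups, and C2 is a methylene carbon that bears F4 and a three-membered ring. S1-C2 forms and C2-F4 breaks. Both reactants are neutral; the products are a cation and a fluoride anion. The step drawn here, read from left to right, is a bimolecular alkylation of a sulfide by an alkyl halide to a sulfonium salt. Partner A is `C[S:1]C`, which bears S1, and partner B is `[F:4][CH2:2]C1CC1`, which bears C2 and F4.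

How hard should the step be? The forecaster reasoned that charge would have to arise from two neutral molecules. It thought that a polar continuum would help with this. The forecaster argued that fluoride would be a small, hard leaving group with a strong bond to carbon. It judged that a neutral sulfide would be only a moderate nucleophile. The forecaster thought that the cyclopropyl ring would ease the positive charge on C2 and also cost a bit on the approach side. It judged these two effects to be roughly offsetting. The forecaster concluded that the displacement of fluoride would be the main difficulty and that the step would end uphill.

What should the transition state look like? An uphill step with charge separation should give a transition state that resembles the products. The forecaster pictured C2-F4 stretched well past its normal length. It pictured S1-C2 as already substantially formed. It expected a late transition state with the bond breaking largely done.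

Now the distances. The path opens with a C2-F4 distance of 1.42 Å at the reactant end of the path. Next comes a C2-F4 distance of 2.12 Å at the transition state. The forecast of 1.95 Å for C2-F4 came out 0.17 Å too short.

What of the sulfur side? The path ends with an S1-C2 distance of 1.84 Å at the product end of the path. The calculation finds an S1-C2 distance of 2.40 Å at the transition state. The forecast of 2.35 Å for S1-C2 came out 0.05 Å too short, which counts as a hit. The same structure carries an angle S1-C2-F4 of 159° at the transition state.

How far have the two bonds come by then? The bond orders are of Wiberg's kind, in the IAO basis and the charges are IAO charges, at B3LYP-D3(BJ)/ma-def2-SVP (with p functions on hydrogen). The optimised structure holds S1-C2 with a bond order of 0.45 at the transition state and C2-F4 with a bond order of 0.24. S1-C2 has made 48% of its change in bond order, and C2-F4 has made 73% of its change in bond order. On average the two forming and breaking bonds stand at 60% of their change in bond order. The step has a synchronicity of 0.79 at the transition state. The blind forecast that the transition state would be late holds: this is a late transition state.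

Where has the charge gone at that point? The path starts from -0.39 e on F4 at the reactant end of the path and reaches -0.81 e on F4 at the transition state. The sulfur atom shows 0.04 e on S1 at the reactant end of the path and 0.31 e on S1 at the transition state. Partner A has given up 0.36 e of charge at the transition state, and partner B has taken up 0.36 e of charge at the transition state.

Which pair of frontier orbitals stands closer? The gap from the HOMO of partner A to the LUMO of partner B at B3LYP-D3(BJ)/ma-def2-SVP (with p functions on hydrogen), 6.7 eV, is smaller than the gap from the HOMO of partner B to the LUMO of partner A at B3LYP-D3(BJ)/ma-def2-SVP (with p functions on hydrogen), 8.5 eV.

What does the climb cost, and which partner pays? Energies are given in electronic energy at ωB97M-V/def2-TZVP//B3LYP-D3(BJ)/ma-def2-SVP (with p functions on hydrogen) in a conductor-like polarizable continuum model of acetonitrile, unless something else is named, and a barrier is counted from the complex of the two partners; the geometries were optimised in that medium too. Across the whole step the calculation reports an 11.0 kcal/mol reaction energy in electronic energy between the minima at the two ends of the path at ωB97M-V/def2-TZVP//B3LYP-D3(BJ)/ma-def2-SVP (with p functions on hydrogen) in a conductor-like polarizable continuum model of acetonitrile. The electronic distortion energy of partner A at B3LYP-D3(BJ)/ma-def2-SVP (with p functions on hydrogen) in a conductor-like polarizable continuum model of acetonitrile, 0.2 kcal/mol, is smaller than that of partner B, 37.9 kcal/mol. The 0.2 kcal/mol of electronic energy to distort partner A, the 37.9 kcal/mol of electronic energy to distort partner B and the electronic interaction energy of -13.0 kcal/mol between them add up to the barrier of 25.1 kcal/mol in electronic energy above the separated molecules at B3LYP-D3(BJ)/ma-def2-SVP (with p functions on hydrogen) in a conductor-like polarizable continuum model of acetonitrile. The medium enters as well: going from the gas phase to a conductor-like polarizable continuum model of acetonitrile at B3LYP-D3(BJ)/ma-def2-SVP (with p functions on hydrogen), both on the geometries optimised in a conductor-like polarizable continuum model of acetonitrile, in electronic energy, lowers the barrier, counted from the separated molecules, by 18.3 kcal/mol.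

How high does the step stand in the end? The calculation assigns it a barrier in electronic energy above the complex of the two partners at ωB97M-V/def2-TZVP//B3LYP-D3(BJ)/ma-def2-SVP (with p functions on hydrogen) in a conductor-like polarizable continuum model of acetonitrile that comes to 36.6 kcal/mol. The blind forecast of 33.0 kcal/mol for the barrier in electronic energy above the complex of the two partners at ωB97M-V/def2-TZVP//B3LYP-D3(BJ)/ma-def2-SVP (with p functions on hydrogen) in a conductor-like polarizable continuum model of acetonitrile came out 3.6 kcal/mol too low.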